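`C[C:1]1=[C:5](c2c(F)c(F)c(F)c(F)c2F)[CH2:2][O:3][S@:7](=O)[CH2:8]1>>C[C:1]([C:5](c1c(F)c(F)c(F)c(F)c1F)=[CH2:2])=[CH2:8].O=[S:7]=[O:3]`

`C[C:1]1=[C:5](c2ccc(F)cc2)[CH2:2][O:3][S@@:7](=O)[CH2:8]1>>C[C:1]([C:5](c1ccc(F)cc1)=[CH2:2])=[CH2:8].O=[S:7]=[O:3]`

Read from left to right, both reactions drawn here are of one class: each is a retro-hetero-Diels-Alder loss of sulfur dioxide from a sultine to a diene.

The pentafluorophenyl member and the 4-fluorophenyl member differ in one group, the aryl ring on C5. In the pentafluorophenyl member all five free ring carbons of that group bear fluorine; in the 4-fluorophenyl member a single fluorine stands para to the bond to C5, and the other four positions bear hydrogen. Everything else in the two drawings is common to them, apart from the configuration drawn at S7, which has no bearing on the barriers. Each reactant is a sultine, a six-membered ring running through C1, C5, C2, O3, S7 and C8 and back to C1. The ring's carbon-carbon double bond joins C1 and C5, C1 bears a methyl group, and S7 bears a doubly bonded oxygen outside the ring. C2 and C8 are methylene carbons, the first bound to O3, the second to S7. The same changes are drawn for the two reactions. C8-S7 breaks and C2-O3 breaks. No bond forms between atoms that stand unbonded in the reactant. C8-C1 rises to a double bond, C5-C2 rises to a double bond, C1-C5 drops to a single bond and O3-S7 rises to a double bond. The aryl group thus stands on an atom of the reacting ring: C5 keeps its three neighbours, two of its ring bonds change order, and it is directly bonded to C2, whose bond to O3 breaks. The products are sulfur dioxide, which holds S7, O3 and the outer oxygen, and a diene with C8 and C2 as its methylene ends, the methyl group on C1 and the aryl group on C5.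

The energies in both media rest on the geometries optimised in the gas phase; at 1.0 kcal/mol or less a gap counts as too close to call; electronic energy and the level B3LYP-D3(BJ)/def2-SVP apply to every barrier here; both members' barriers are counted from the reactant at its lowest located minimum.

The pentafluorophenyl member comes to a barrier of 20.5 kcal/mol in the gas phase, the 4-fluorophenyl member to one of 17.9 kcal/mol, a gap of 2.6 kcal/mol with the 4-fluorophenyl member as the lower.

The barriers in a conductor-like polarizable continuum model of acetonitrile are 20.6 kcal/mol for the pentafluorophenyl member and 18.4 kcal/mol for the 4-fluorophenyl member; the 4-fluorophenyl member's is the lower by 2.2 kcal/mol.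

The change from the gas phase to the conductor-like model of acetonitrile moves the pentafluorophenyl member's barrier by +0.1 kcal/mol and the 4-fluorophenyl member's by +0.5 kcal/mol; the 4-fluorophenyl member's barrier less the pentafluorophenyl member's makes a gap of -2.6 kcal/mol before the change and of -2.2 kcal/mol after, a move of 0.4 kcal/mol.

Taking the counted pairs of the class together, 289 pairs of 249 reactions, the median size of a barrier's move is 0.5 kcal/mol, that of a gap's move 0.4 kcal/mol; 0.9 kcal/mol or less is the move of eight gaps in ten; 148 of the pairs have a gap that is called in the gas phase: in the conductor-like model of acetonitrile the order is kept in 124 of these, turned round in none and too close to call in 24; this pair is among those counted.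

When a further pair of the class is taken up, the gap in the gas phase carries over to the conductor-like model of acetonitrile as it is, within 0.9 kcal/mol in eight cases of ten; the barriers themselves move somewhat further: 0.5 kcal/mol in the median against 0.4 kcal/mol, less than twice as far; these numbers leave aside how near the continuum model comes to the truth.

Here the gap moves by 0.4 kcal/mol, which is within the allowance of 0.9 kcal/mol; the 4-fluorophenyl member has the lower barrier in the gas phase and in the conductor-like model of acetonitrile alike: the order holds.

How often such an estimate holds was counted on some computed cases of the class; for further cases it may hold less often.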